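Look first at what sits on the reacting atoms. The reactant is `[H]/N=[C:3](/[CH:8]=[N:4]\[H])[N:1](C)N`. N1 carries a methyl group and an amino group, and it is bonded to C3. C3 bears an imine nitrogen of its own and is joined to C8, a carbon with one hydrogen. C8 is double-bonded to N4, which has one hydrogen. In the product `C[N:1](N)[NH:4][CH:8]=[C:3]=N` the same N1, still with its methyl and amino groups, is attached to N4. So what has to happen? N1-N4 forms and N1-C3 breaks. The reacting atoms N1, C3, C8 and N4 form a ring of four atoms at the transition state.

What would you expect from the drawings alone? A forecaster who saw only the structures expected the step to cost energy. The forecaster reasoned that the cumulated chain of the product should be less stable than the conjugated reactant, and that the new nitrogen-nitrogen bond should be weaker than the carbon-nitrogen bond given up. From this the forecaster inferred that the transition state would lie late. The forecaster pictured the lone pair on N1 attacking N4 while the old bond lengthens. It thought that the methyl and amino groups would help this attack, but that lone-pair repulsion would burden the new bond. The forecaster judged the four-membered shift to be geometrically awkward and guessed a barrier accordingly. The forecaster argued that the old bond should loosen first because the new one is weak, so that N1 would close onto N4 only afterwards. The whole motion was expected to be one concerted stage.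

Now walk along the path with me. Two conventions before any number. For the energies, unless something else is named, an energy here is an electronic energy at B3LYP-D3(BJ)/def2-SVP in the gas phase, and a barrier is counted from the minimum at the reactant end of the path. For the bonds, by bond order is meant the Wiberg bond order in the IAO basis.

Where do N1 and N4 stand in the middle of the stretch, and is N1 still attached to C3 there? In the calculation, 50% into the stretch of the path in which the bonds change, the electronic energy at B3LYP-D3(BJ)/def2-SVP in the gas phase stands at 46.4 kcal/mol above the minimum at the reactant end of the path; N1-N4 is 2.27 Å long (bond order 0.05), N1-C3 is 1.47 Å long (0.96).

How high is the top? The path passes over an 82.7 kcal/mol barrier in electronic energy above the minimum at the reactant end of the path at B3LYP-D3(BJ)/def2-SVP in the gas phase. A second level on the same geometries yields an 85.4 kcal/mol barrier in electronic energy above the minimum at the reactant end of the path at ωB97M-V/def2-TZVP//B3LYP-D3(BJ)/def2-SVP in the gas phase. On the height, then, the blind forecast of 48.0 kcal/mol for the barrier in electronic energy above the minimum at the reactant end of the path at B3LYP-D3(BJ)/def2-SVP in the gas phase lies 34.7 kcal/mol under the calculated value.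

Where on the path does this top lie? The computed answer is that the transition state comes at 68% of the stretch of the path in which the bonds change. The blind forecast that the transition state would be late does not hold: judged by how far the bond changes have come, the transition state is central.

Do the two bonds change in a sequence? Keep your eye on the same two distances, and note that N1-N4 is half changed at 65% of the stretch of the path in which the bonds change, while N1-C3 is half changed at 76% of that stretch. As for the sequence, the blind forecast that N1-C3 would change before N1-N4 along the path has the numbers leaning against it: they put N1-N4 ahead, though not by enough on every measure for a firm call.

Next, the shape of the path as a whole. The forecast that the path would run in one stage does not hold: the path runs in two stages through a single transition state, with no minimum between them.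

Finally go to the product end and look once again at the pair of bonds on N1. There, 100% into the stretch of the path in which the bonds change, the electronic energy at B3LYP-D3(BJ)/def2-SVP in the gas phase stands at 52.8 kcal/mol above the minimum at the reactant end of the path; N1-N4 is 1.44 Å long (bond order 0.97), N1-C3 is 2.23 Å long (0.09).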